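A: Here is the structure: `OC([CH2:5][C@H:8]1[CH2:3][CH2:7][C@H:6]([c:1]2ccc(cc2)N2C(=O)c3c(ccnc3N)OCC2)[CH2:4][CH2:2]1)=O`. Start at the amino group on the pyridine ring. That ring shares an edge with a lactam ring, which holds the carbonyl, the nitrogen, an ethylene bridge and an ether oxygen. The lactam nitrogen carries a benzene ring, and the far carbon of that ring, C1, is bonded to C6 of a cyclohexane.

B: That cyclohexane is the moving part. It runs C6-C7-C3-C8-C2-C4 and returns to C6. Across from C6, C8 carries C5, which starts the acetic acid arm. The step is a cyclohexane ring passing out of its chair.

A: Which form starts the path, and what lies at its ends?

B: The chair is the one in which C1 on C6 is equatorial and C5 on C8 is equatorial. The two minima are a chair and a twist-boat. The neural network potential OrbMol v2 yielded both geometries and energies.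

A: The forecaster saw only the drawing and the motion, and began from the bare ring, reasoning that the cost of leaving the chair came mainly from several ring torsions flattening toward eclipsing, with some angle strain added. The substituents, sitting across the ring from each other, seemed able to stay roughly pseudo-equatorial in a twist-boat, and neither had to become truly axial. The forecaster judged that the flat aryl group could rotate away from the hydrogens on C7 and C4, adding only a trace where flattening occurred near C6. The flexible acid arm on C8 was expected to swing clear at almost no cost. The fused lactam and aminopyridine portion looked too distant to matter, and the acid group had no polar partner within reach to stabilise the end form. The forecaster therefore placed the barrier just under the bare-ring estimate and the end form just above the parent value, allowing for mild gauche contacts.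

B: Now the calculation. The scale is gas-phase electronic energy, from the starting form. The chair departs over a 10.0 kcal/mol barrier. The barrier comes from one starting conformer.

A: And the end of the path?

B: The end lies 7.2 kcal/mol above the start. The path also carries a return barrier of 2.8 kcal/mol.

A: What does the ring's shape read along the way?

B: The ring's puckering amplitude reads 0.59 Å at the transition state, against 0.58 Å in the chair and 0.74 Å in the twist-boat.

A: What stands behind these energies?

B: The potential stands in for ωB97M-V with def2-TZVPD.

A: How did the forecast fare?

B: The guess for the barrier, 10.8 kcal/mol, lay 0.8 kcal/mol too high. On the end minus the start the forecaster offered 5.9 kcal/mol, which is 1.3 kcal/mol too low.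

A: What lies outside this path?

B: Other ways out of this chair, and the other chair, were not computed.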